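At the reactant end of the path no bond of `CC(=O)[C@H:8]([CH2:5]C(F)(F)F)[O:6][CH:2]=[O:1]` has started to change, and the drawing can be read atom by atom. C8 is the stereocentre of the molecule: it carries a hydrogen, the ketone carbonyl carbon, the oxygen O6 and the carbon C5. C5 is a methylene carbon between C8 and the trifluoromethyl group, and one of its two hydrogens is named H5. O6 is bonded to C2, and C2 carries a hydrogen and the doubly bonded oxygen O1. H5 and O1 share no bond at this end of the path; the chain that links them runs through C5, C8, O6 and C2.

The step as drawn is `CC(=O)[C@H:8]([CH2:5]C(F)(F)F)[O:6][CH:2]=[O:1]>>CC(=O)/[CH:8]=[CH:5]/C(F)(F)F.[O:6]=[CH:2][OH:1]`. As drawn, from left to right, this step is an ester pyrolysis (syn elimination of an acid from a carboxylic or carbonic ester).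

Reading the two sides against each other, H5-O1 forms, while H5-C5 and C8-O6 break. The species on the right are `CC(=O)/[CH:8]=[CH:5]/C(F)(F)F`, with the ketone carbonyl group and the trifluoromethyl group on the two ends of C5-C8, and `[O:6]=[CH:2][OH:1]`, in which the former H5 sits on O1. In the drawing, C5-C8 rises to a double bond, O6-C2 rises to a double bond and C2-O1 drops to a single bond. At the transition state the reacting atoms H5, C5, C8, O6, C2 and O1 form a ring of six atoms; the arrangement is s-cis, the non-reacting carbonyl group on C8 having its oxygen on the same side of its bond to C8 as the forming double bond C5-C8.

Two conventions apply from here on. By bond order is meant the Wiberg bond order in the IAO basis. What follows is electronic energy at B3LYP-D3(BJ)/def2-SVP in the gas phase, with each barrier counted from the minimum at the reactant end of the path, wherever nothing else is named. The path runs in one stage.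

The atoms to look at along the way are H5, between C5 and O1, and O6, between C8 and C2. 22% into the stretch of the path in which the bonds change, the electronic energy at B3LYP-D3(BJ)/def2-SVP in the gas phase stands at 26.0 kcal/mol above the minimum at the reactant end of the path; H5-O1 is 1.72 Å long (bond order 0.07), H5-C5 is 1.09 Å long (0.83), C8-O6 is 1.70 Å long (0.78).

Where does the transition state lie? The transition state is reached at 63% of the stretch of the path in which the bonds change.

How far have the bond changes come there? Judged by how far the bond changes have come at the transition state, 54% on average (under 40% early, over 60% late), the transition state is central; the per cent of the stretch says where it lies on the way, which is another measure.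

How high does the path stand at that point? The calculation finds a 46.3 kcal/mol barrier above the minimum at the reactant end of the path, in electronic energy at B3LYP-D3(BJ)/def2-SVP in the gas phase. Beside it stands a 50.9 kcal/mol barrier above the minimum at the reactant end of the path, in electronic energy at ωB97M-V/def2-TZVP//B3LYP-D3(BJ)/def2-SVP in the gas phase.

What do H5-O1, H5-C5 and C8-O6 look like at this saddle point? 63% into the stretch of the path in which the bonds change, the electronic energy at B3LYP-D3(BJ)/def2-SVP in the gas phase stands at 46.3 kcal/mol above the minimum at the reactant end of the path; H5-O1 is 1.27 Å long (bond order 0.39), H5-C5 is 1.34 Å long (0.43), C8-O6 is 1.97 Å long (0.39).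

At 63% of that stretch the path is not yet at its end: the energy there lies 38.6 kcal/mol above the minimum at the product end of the path. The calculation gives a reaction energy that comes to 7.7 kcal/mol between the minima at the two ends of the path, in electronic energy at B3LYP-D3(BJ)/def2-SVP in the gas phase.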